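`COC[N:9]=[N+:1]=[N-:4].C/[CH:3]=[CH:7]/[N+](=O)[O-]>>COC[N:9]1[N:1]=[N:4][C@@H:7]([N+](=O)[O-])[C@@H:3]1C`

`C[N:9]=[N+:1]=[N-:4].C/[CH:3]=[CH:7]/[N+](=O)[O-]>>C[N:9]1[N:1]=[N:4][C@@H:7]([N+](=O)[O-])[C@@H:3]1C`

As drawn, from left to right, either reaction is a 1,3-dipolar cycloaddition of an azide to an alkene.

The alkene partner is the same in the methoxymethyl member and the methyl member: C3 and C7 are joined by a double bond, C3 carries a methyl group and a hydrogen, and C7 carries a nitro group and a hydrogen. The azide core is the same as well, a chain of three nitrogen atoms, N9, N1 and N4, with a formal positive charge on the central N1 and a formal negative charge on the terminal N4. In both reactions two bonds form, N9-C3 and N4-C7. The two ends of the azide add across the alkene, C3-C7 and N9-N1 each drop to a single bond, and no bond breaks. The one group that is changed stands on N9, an atom that gains a bond. In the methoxymethyl member it is a methylene carbon linked to an oxygen that bears a methyl group; in the methyl member it is a plain methyl group. The oxygen of the methoxymethyl member lies two bonds from N9. Each product is a five-membered ring of N9, N1, N4, C7 and C3, with a double bond between N1 and N4. The ring carries the methyl group on C3, the nitro group on C7 and the changed group on N9.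

Each structure is optimised at B3LYP-D3(BJ)/def2-SVP, and the harmonic frequencies are computed on it at the same level; at 1.0 kcal/mol or less a gap counts as too close to call; the barriers are given at B3LYP-D3(BJ)/def2-SVP, in the gas phase, all of them; both members' barriers are counted from the separated molecules; zero-point-corrected means that the zero-point energy of the harmonic vibrations is added to the electronic energy. In electronic energy, the methoxymethyl member has a barrier of 9.4 kcal/mol and the methyl member one of 10.4 kcal/mol; with 1.0 kcal/mol between the two, the barriers are too close to call. The methoxymethyl member comes to a barrier of 10.7 kcal/mol in the zero-point-corrected energy, the methyl member to one of 11.8 kcal/mol; between the two lies a gap of 1.1 kcal/mol, the methoxymethyl member being the lower. The methoxymethyl member's barrier moves by +1.3 kcal/mol from electronic energy to the zero-point-corrected energy, the methyl member's by +1.4 kcal/mol: the gap (the methyl member's barrier less the methoxymethyl member's) goes from +1.0 kcal/mol to +1.1 kcal/mol and so moves by 0.1 kcal/mol. For the 837 pairs counted in this class, which 758 reactions make up, by size, the median move is 1.2 kcal/mol for a barrier and 0.1 kcal/mol for a gap, and eight gaps of ten move by 0.2 kcal/mol or less; the order that is called in electronic energy, in 487 pairs, stands in the zero-point-corrected energy in 466, is turned round in none and is too close to call in 21; the class's count takes in this pair too. Where a further pair of the class comes in, the estimate of the gap in the zero-point-corrected energy is the gap in electronic energy, to within 0.2 kcal/mol in eight cases of ten; a single barrier is another matter: its median move, 1.2 kcal/mol, is at least twice the gap's, 0.1 kcal/mol; what is counted is what the change of the kind of energy does to a pair's gap, not the error of the harmonic treatment. The gap of this pair moves by 0.1 kcal/mol, which lies within the 0.2 kcal/mol that covers eight cases of ten; too close to call in electronic energy, the pair's order is called in the zero-point-corrected energy: the methoxymethyl member has the lower barrier.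

How often such an estimate holds was counted on some computed cases of the class; for further cases it may hold less often.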